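Both substrates, `[CH2:2]=[CH:9][CH2:7][O:5][CH:4]=[CH2:6]` and `[CH2:2]=[CH:9][CH2:7][O:5][C:4](=[CH2:6])O[Si](C)(C)C`, carry the same chain of six reacting atoms: C2 and C9 as the allyl double bond, the methylene C7, the ether oxygen O5, and the vinyl carbons C4 and C6. As drawn, C6-C2 forms and O5-C7 breaks, giving `C=CCCC=O` and `C=CCCC(=O)O[Si](C)(C)C`. In the labelled form the parent reaction is `[CH2:2]=[CH:9][CH2:7][O:5][CH:4]=[CH2:6]>>[CH2:2]([CH:9]=[CH2:7])[CH2:6][CH:4]=[O:5]`. The single change sits on C4, where hydrogen is replaced by a trimethylsiloxy group. C4 itself is an end of neither the forming nor the breaking bond; it is joined directly to O5 on one side and to C6 on the other, and thus stands next to one end of each. In both cases the reacting atoms form a ring of six atoms at the transition state, of boat shape.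

What does the group do to the barrier? How far has each of the two bonds come at the saddle point, what charge sits on the neighbours of C4, and where does the step end?

On the convention for the energies, what follows is electronic energy at ωB97M-V/def2-TZVP on geometries from B3LYP-D3(BJ)/def2-SVP in the gas phase wherever nothing else is named, with each barrier counted from the reactant at its lowest located minimum. In the calculation, going from the hydrogen member to the trimethylsiloxy member lowers the barrier in electronic energy above the reactant at its lowest located minimum at ωB97M-V/def2-TZVP//B3LYP-D3(BJ)/def2-SVP in the gas phase by 10.2 kcal/mol, from 38.3 kcal/mol to 28.1 kcal/mol.

For the transition states a second convention is needed: the bond orders are of Wiberg's kind, in the IAO basis and the charges are IAO charges, at B3LYP-D3(BJ)/def2-SVP. O5 is bonded to the substituted carbon, and the bond to ask about is O5-C7, set against C6-C2. For the parent, at the transition state of the hydrogen member, C6-C2 is less advanced than O5-C7. For the substituted case, at the transition state of the trimethylsiloxy member, C6-C2 is less advanced than O5-C7. How far have the two bonds come overall? Here the mean share of their change in bond order that the two forming and breaking bonds have made at the transition state of the hydrogen member, 44%, is larger than that at the transition state of the trimethylsiloxy member, 37%. As to position along the path, the transition state of the hydrogen member is central, while the transition state of the trimethylsiloxy member is early.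

The charges on the two neighbours of C4 come next. On the oxygen, the charge on O5 at the transition state of the hydrogen member, -0.42 e, is more positive than that at the transition state of the trimethylsiloxy member, -0.45 e. On the carbon terminus, the charge on C6 at the transition state of the hydrogen member, -0.34 e, is more positive than that at the transition state of the trimethylsiloxy member, -0.37 e. Elsewhere in the ring, the two members are about the same in the charge on C7, the charge on C2 and the synchronicity, all at the transition state.

The end point of the step remains: the reaction energy in electronic energy between the separate, relaxed molecules of the two sides at ωB97M-V/def2-TZVP//B3LYP-D3(BJ)/def2-SVP in the gas phase for the trimethylsiloxy member, -33.7 kcal/mol, is lower than that for the hydrogen member, -17.5 kcal/mol.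

Finally, at the level of the geometries themselves, the barrier in electronic energy above the reactant at its lowest located minimum at B3LYP-D3(BJ)/def2-SVP in the gas phase for the trimethylsiloxy member, 23.1 kcal/mol, is lower than that for the hydrogen member, 32.7 kcal/mol.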